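`F[C:4]1=[CH:7][CH2:8][C:9](=[O:3])[CH2:6]1`

A: Two bonds have to break and none has to form: C8-C9 and C6-C9, the two ring bonds at the carbonyl carbon C9.

B: Take me through the structures. What do we start from?

A: The reactant `O=C1CC=C(F)C1` is a five-membered ring. With labels it is `F[C:4]1=[CH:7][CH2:8][C:9](=[O:3])[CH2:6]1`. C4 carries the fluorine and a double bond to C7. C9 carries O3. The methylene carbon C6 links C9 to C4, and the methylene carbon C8 links C9 to C7.

B: And what comes out at the other end?

A: One ring molecule goes to two separate molecules. C9 leaves with O3 as `[C-]#[O+]`. The other four carbons stay behind as the diene `[CH2:8]=[CH:7][C:4](=[CH2:6])F`, a chain that runs C6, C4, C7, C8. C4 still carries the fluorine, and C6 and C8 are the two methylene ends of the chain.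

B: Then the remaining bonds have to shift as well.

A: Yes. C8-C7 rises to a double bond. C4-C6 rises to a double bond. C7-C4 drops to a single bond. C9-O3 rises to a triple bond.

B: Then here is what is open. Where along the path does the transition state lie? Do C8-C9 and C6-C9 change together or one after the other? And how high is the barrier?

A: Let us follow the path from the reactant end and watch the two bonds that break. For the numbers, the bond orders are of Wiberg's kind, in the IAO basis. Also, unless something else is named, an energy here is an electronic energy at B3LYP-D3(BJ)/def2-SVP in the gas phase, and a barrier is counted from the minimum at the reactant end of the path.

B: Where do the two ring bonds at C9 stand at the start of the stretch?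

A: At 1% of the stretch of the path in which the bonds change the electronic energy at B3LYP-D3(BJ)/def2-SVP in the gas phase is 15.6 kcal/mol above the minimum at the reactant end of the path, with C8-C9 at 1.58 Å (bond order 0.92), C6-C9 at 1.63 Å (0.89).

B: Go on along the path. Where does the transition state come?

A: The transition state comes at 51% of the stretch of the path in which the bonds change, and judged by how far the bond changes have come, the transition state is central.

B: Now look at the same two bonds there, and at the energy.

A: At 51% of the stretch of the path in which the bonds change the electronic energy at B3LYP-D3(BJ)/def2-SVP in the gas phase is 52.7 kcal/mol above the minimum at the reactant end of the path, with C8-C9 at 2.08 Å (bond order 0.44), C6-C9 at 2.16 Å (0.40).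

B: How high is the barrier, then?

A: For the path itself the calculation has a barrier in electronic energy above the minimum at the reactant end of the path at B3LYP-D3(BJ)/def2-SVP in the gas phase that comes to 52.7 kcal/mol. Right beside it stands a barrier in electronic energy above the minimum at the reactant end of the path at ωB97M-V/def2-TZVP//B3LYP-D3(BJ)/def2-SVP in the gas phase that comes to 55.3 kcal/mol.

B: Now the two breaking bonds. Where along the stretch does each reach the midpoint of its change?

A: C8-C9 is half changed at 48% of the stretch of the path in which the bonds change, and C6-C9 is half changed at 46% of that stretch.

B: And how do the two compare at the saddle point?

A: At the transition state, C6-C9 and C8-C9 are about equally far along.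

B: In how many stages does the whole path run?

A: The path runs in one stage.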